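All the forecaster had to go on was the drawing, the bonds that change, the level and the medium; it saw no number of the calculation. The drawing is this: `C[N:2]=[N+:9]=[N-:4].CC(=O)OCC[C:7]#[CH:1]>>CC(=O)OCC[c:7]1[n:2](C)[n:9][n:4][cH:1]1`. As drawn, from left to right, this step is a 1,3-dipolar cycloaddition of an azide to an alkyne. Partner A is `C[N:2]=[N+:9]=[N-:4]`, which bears N2, N4 and N9, and partner B is `[CH:1]#[C:7]CCOC(C)=O`, which bears C1 and C7.

Reading the structures the way one reads any scheme, partner A is a chain of three nitrogens with a methyl group on N2. N9 is the middle nitrogen, with the formal positive charge, and N4 is the far end, with the formal negative charge. Partner B has a triple bond between C1 and C7. C1 bears a hydrogen, and C7 bears a two-carbon chain with the ester group at its end. Two new bonds form, N2-C7 and N4-C1, and the product is a five-membered ring made of N2, N9, N4, C1 and C7. The methyl group and the chain end up on neighbouring ring atoms.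

The forecaster reasoned that the ester group was two saturated carbons away from C7 and would pull on the alkyne only mildly. The forecaster concluded that the alkyne was electronically unactivated. The forecaster expected a slow step on that account. Two more things should push the barrier up: the two substituents landing next to each other, and the counting of the barrier from the complex of the partners. That neighbouring pair was also expected to hold back N2-C7. The forecaster expected N2-C7 to be the longer new bond at the saddle point. N4-C1 was expected to be the shorter and more advanced one. With both bonds still long, the ring should be only partly made and the old pi bonds only partly broken. The forecaster concluded that the transition state should be central, neither clearly early nor late.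

Now to the calculation. The optimised saddle point has the five reacting atoms in a ring. How far apart do the reacting ends stay there? The methyl-bearing nitrogen and the chain-bearing carbon come in with N2-C7 measuring 2.23 Å at the transition state. The forecast of 2.30 Å for N2-C7 is 0.07 Å longer than the calculated value and counts as a hit. The other pair of ends shows N4-C1 measuring 2.13 Å. The forecast of 2.15 Å for N4-C1 is 0.02 Å longer than the calculated value and counts as a hit. Side by side, N4-C1 at the transition state, 2.13 Å, is shorter than N2-C7, 2.23 Å. For scale, the path ends with N2-C7 measuring 1.36 Å at the product end of the path and N4-C1 measuring 1.36 Å.

What does it cost to bring the two partners into that shape? The setting, unless another is named: electronic energy, ωB97M-V/def2-TZVP//B3LYP-D3(BJ)/def2-SVP, the gas phase, with a barrier measured from the complex of the two partners. Looking at each molecule bent into its saddle-point geometry, the electronic distortion energy of partner B at B3LYP-D3(BJ)/def2-SVP in the gas phase, 8.6 kcal/mol, is smaller than that of partner A, 18.8 kcal/mol. The 18.8 kcal/mol of electronic energy to distort partner A, the 8.6 kcal/mol of electronic energy to distort partner B and the electronic interaction energy of -16.6 kcal/mol between them add up to the barrier of 10.8 kcal/mol in electronic energy above the separated molecules at B3LYP-D3(BJ)/def2-SVP in the gas phase. The number to look at for this step is a 23.2 kcal/mol barrier at ωB97M-V/def2-TZVP//B3LYP-D3(BJ)/def2-SVP in the gas phase, in electronic energy, above the complex of the two partners. The blind forecast of 27.0 kcal/mol for the barrier in electronic energy above the complex of the two partners at ωB97M-V/def2-TZVP//B3LYP-D3(BJ)/def2-SVP in the gas phase lies 3.8 kcal/mol over the calculated value. Across the whole step the calculation has a reaction energy of -70.8 kcal/mol at ωB97M-V/def2-TZVP//B3LYP-D3(BJ)/def2-SVP in the gas phase, in electronic energy, between the minima at the two ends of the path.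

What do the frontier orbitals of the free partners look like? Partner A has the HOMO of partner A at -7.0 eV at B3LYP-D3(BJ)/def2-SVP and the LUMO of partner A at -0.8 eV at B3LYP-D3(BJ)/def2-SVP. Partner B has the HOMO of partner B at -7.4 eV at B3LYP-D3(BJ)/def2-SVP and the LUMO of partner B at 0.0 eV at B3LYP-D3(BJ)/def2-SVP. Setting one against the other, the gap from the HOMO of partner A to the LUMO of partner B at B3LYP-D3(BJ)/def2-SVP, 7.1 eV, is larger than the gap from the HOMO of partner B to the LUMO of partner A at B3LYP-D3(BJ)/def2-SVP, 6.7 eV.

The remaining question is how far the bonds have moved at the saddle point. Bond orders are Wiberg bond orders in the IAO basis and charges are IAO charges, at B3LYP-D3(BJ)/def2-SVP. The two new links show N2-C7 with a bond order of 0.26 at the transition state and N4-C1 with a bond order of 0.33. The bonds already present in the partners show N2-N9 with a bond order of 1.47, N9-N4 with a bond order of 2.09 and C7-C1 with a bond order of 2.53. On the nitrogen ends of the azide, the calculation has a charge of -0.29 e on N2 at the reactant end of the path and a charge of -0.21 e on N2 at the transition state, and for the far end a charge of -0.21 e on N4 at the reactant end of the path and a charge of -0.17 e on N4 at the transition state. Measured against the whole path, N2-C7 has made 21% of its change in bond order, and N4-C1 has made 24% of its change in bond order. A further figure for the pair is a synchronicity of 0.93 at the transition state. At the transition state, N4-C1 and N2-C7 are about equally far along. The path has a single stage. On average the two forming bonds stand at 22% of their change in bond order at the transition state. The blind forecast that the transition state would be central does not hold: the saddle point is early.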